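The groups on the reacting atoms can be read directly from the drawing: `C1CC1[C:2]([CH:8]=[CH2:5])=[CH2:3].O=C[C:4](F)=[CH2:7]>>O=C[C@:4]1(F)[CH2:3][C:2](C2CC2)=[CH:8][CH2:5][CH2:7]1`. On one side a cyclopropyl ring sits on C2, which stands between the methylene end C3 and C8, and C8 is joined to the methylene end C5. On the other side C4 bears a fluorine and a formyl group, and C7 is a bare methylene end. The new bonds C3-C4 and C5-C7 form and close a ring of six atoms. C2-C3, C5-C8 and C7-C4 each drop to a single bond, and C8-C2 rises to a double bond. The step drawn here, read from left to right, is a Diels-Alder reaction. The transition state on this path is endo, with the formyl group s-cis to the reacting double bond beside it.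

From these structures one would expect the aldehyde group to activate the dienophile by lowering its empty orbital. The forecaster reasoned that the cyclopropyl group should raise the reactivity of the diene. The forecaster argued that C4 would become quaternary and that this would cost energy. The forecaster expected the barrier to sit somewhat above that of acrolein with a simple donor diene for that reason. Two new single bonds should make the reaction energy negative, and the quaternary centre should temper it slightly.

For the energies that come next, unless something else is named, barriers are counted from the separated molecules and given in electronic energy, in the gas phase, at ωB97M-V/def2-TZVP//B3LYP-D3(BJ)/def2-SVP. The calculation finds a barrier of 16.3 kcal/mol above the separated molecules, in electronic energy at ωB97M-V/def2-TZVP//B3LYP-D3(BJ)/def2-SVP in the gas phase. The blind forecast of 18.0 kcal/mol for the barrier in electronic energy above the separated molecules at ωB97M-V/def2-TZVP//B3LYP-D3(BJ)/def2-SVP in the gas phase came out 1.7 kcal/mol too high, which counts as a hit.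

The count can also start at the complex that the two partners form, and from that minimum the saddle point stands at a barrier of 19.6 kcal/mol above the complex of the two partners, in electronic energy at ωB97M-V/def2-TZVP//B3LYP-D3(BJ)/def2-SVP in the gas phase. The distance between the two zeros can be stated at the level of the geometry. Counted from the complex of the two partners the barrier in electronic energy at B3LYP-D3(BJ)/def2-SVP in the gas phase is 5.0 kcal/mol higher than counted from the separated molecules. The depth of the complex is no sharp number here: in a double-zeta basis close partners borrow each other's basis functions, and that lowers both the complex and the transition state by a few kcal/mol against the separated molecules.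

The level of theory is the next thing to vary. Keeping the structures of the saddle point and of the minima on both sides as B3LYP-D3(BJ)/def2-SVP gave them, the barrier in electronic energy above the separated molecules in the gas phase is 7.8 kcal/mol at B3LYP-D3(BJ)/def2-SVP, 11.4 kcal/mol at M06-2X/6-31G(d), 14.8 kcal/mol at M06-2X/def2-TZVP and 16.3 kcal/mol at ωB97M-V/def2-TZVP. From B3LYP-D3(BJ)/def2-SVP to M06-2X/6-31G(d)//B3LYP-D3(BJ)/def2-SVP the barrier, counted from the separated molecules, rises by 3.6 kcal/mol; both barriers are in electronic energy in the gas phase. Likewise, from B3LYP-D3(BJ)/def2-SVP to M06-2X/def2-TZVP//B3LYP-D3(BJ)/def2-SVP the barrier, counted from the separated molecules, rises by 7.0 kcal/mol; both barriers are in electronic energy in the gas phase.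

Continuum solvent comes last, with two media and two models. Going from the gas phase to a conductor-like polarizable continuum model of acetonitrile at B3LYP-D3(BJ)/def2-SVP, in electronic energy, moves the barrier, counted from the separated molecules, by 0.7 kcal/mol: the two values count as about the same. With the second acetonitrile model, going from the gas phase to the SMD (solvation model based on density) continuum model of acetonitrile at B3LYP-D3(BJ)/def2-SVP, in electronic energy, lowers the barrier, counted from the separated molecules, by 1.2 kcal/mol. Going from the gas phase to a conductor-like polarizable continuum model of toluene at B3LYP-D3(BJ)/def2-SVP, in electronic energy, moves the barrier, counted from the separated molecules, by 0.3 kcal/mol: the two values count as about the same. Going from the gas phase to the SMD (solvation model based on density) continuum model of toluene at B3LYP-D3(BJ)/def2-SVP, in electronic energy, moves the barrier, counted from the separated molecules, by 0.5 kcal/mol: the two values count as about the same.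

What remains is where the step leads. The path ends with a reaction energy of -43.2 kcal/mol between the minima at the two ends of the path, in electronic energy at ωB97M-V/def2-TZVP//B3LYP-D3(BJ)/def2-SVP in the gas phase. The same two minima give a reaction energy of -40.1 kcal/mol between the minima at the two ends of the path, in electronic energy at B3LYP-D3(BJ)/def2-SVP in the gas phase. The separate molecules give a reaction energy of -50.5 kcal/mol between the separate, relaxed molecules of the two sides, in electronic energy at ωB97M-V/def2-TZVP//B3LYP-D3(BJ)/def2-SVP in the gas phase. The blind forecast of -40.0 kcal/mol for the reaction energy in electronic energy between the separate, relaxed molecules of the two sides at ωB97M-V/def2-TZVP//B3LYP-D3(BJ)/def2-SVP in the gas phase came out 10.5 kcal/mol too high.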